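How high is the barrier of the step below? The drawing sets it out: `[Pd+:3](<-[P:2](C(C)(C)C)(c1c(cccc1)-c1ccccc1)C(C)(C)C)(<-[OH:6][B-:4]1(OCCO1)[c:5]1ccc(F)cc1)[c:1]1cc(C(O)=O)c([n+]([O-])c1)N>>[Pd:3](<-[P:2](c1ccccc1-c1ccccc1)(C(C)(C)C)C(C)(C)C)([c:1]1c[n+](c(N)c(C(=O)O)c1)[O-])(<-[OH:6][B:4]1OCCO1)[c:5]1ccc(F)cc1` The step is the transmetalation of an aryl boronate to palladium. At the start, Pd3 carries three groups by drawn bonds: the phosphorus P2, the ring carbon C1 and the hydroxyl oxygen O6. P2 belongs to biphenylyl di-tert-butylphosphine. The ring at C1 is six-membered, with a nitrogen bearing an oxygen; the carbon beside that nitrogen bears an amino group, and the next carbon a carboxylic acid group. Boron B4 carries four groups: O6, the two oxygens of a five-membered ring closed by two methylene carbons, and C5 of a fluorophenyl ring, with the fluorine opposite C5. C5 already touches Pd3 at the start, though the drawing shows no bond between the two. Behind both energies and geometries stands a neural network potential named OrbMol v2.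

The forecaster, seeing only the drawing, took Pd3 for a cationic centre held by the phosphine, the electron-poor ring at C1 and the hydroxyl oxygen O6, with the ipso carbon C5 leaning on the open site opposite P2. It reasoned that little reorganisation was needed, with no ligand to lose and no rotation to make, only a four-membered ring of Pd3, O6, B4 and C5 to tighten. It judged that the electrophilic metal, made hungrier by the withdrawing ring, would pull on an already polarised bond between C5 and B4, while the fluorine only slightly reduced the nucleophilicity of C5, and it settled on a modest barrier. At the saddle point it pictured the contact between Pd3 and C5 as already near a real bond, the aryl sliding from a loose pi-type contact to a sigma bond, while C5-B4 stretched and boron began to flatten as the glycol ring and O6 donated into it. For the end form it counted a neutral trigonal boron carrying three oxygens beside a diaryl palladium, and it reasoned that quenching the charge separation in the gas phase and gaining a strong bond between metal and aryl favoured the step strongly. It allowed that weaker donation from O6 and the two carbons weakening what lay opposite them offset part of that gain, and it still committed to a strongly downhill step.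

The scale is gas-phase electronic energy, from the starting form. The calculated step demands a climb of 10.5 kcal/mol to the saddle point. A single starting conformer lies behind the barrier. The guess of 8.0 kcal/mol for the barrier lay 2.5 kcal/mol too low. Counted from the start, the final form is 3.9 kcal/mol lower, which leaves a return barrier of 14.4 kcal/mol. For the end minus the start the forecast came to -16.0 kcal/mol, 12.1 kcal/mol too low. Only this step of the coupling was computed, starting from the bound boronate.

Three points carry the geometry: the outset, the top and the finish. The bond Pd3-C5 is completed, and C5-B4 is lost. At the top Pd3-C5 measures 2.14 Å; it is 2.37 Å at the outset and 2.03 Å at the finish. For the forming bond at the saddle point the guess was 2.22 Å, 0.08 Å too long. At the outset C5-B4 is 1.64 Å, at the top 1.96 Å. On the breaking bond at the saddle point the forecaster named 1.90 Å, which is 0.06 Å too short. Around Pd3, C5 faces P2 and O6 faces C1 at the top. At the outset the angle C1-Pd3-O6 is 169°, at the top 166°, at the finish 168°. In the final drawing, B4 holds three oxygens, and Pd3 holds two aryl carbons, P2 and O6. Pd3-P2 goes from 2.31 Å at the outset to 2.38 Å at the top and to 2.48 Å at the finish. Pd3-C1 is 1.98 Å at the outset, 1.99 Å at the top and 1.99 Å at the finish. The angle C1-Pd3-C5 moves from 101° at the outset to 87° at the top and to 81° at the finish. The potential stands in for ωB97M-V/def2-TZVPD.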